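Bonds to settle in `N[C:5](O)=[CH2:9].C[NH:6][CH2:3]C>>C/[N:6]=[CH:3]/C.N[CH:5](O)[CH3:9]`: C5-H3 and C9-H6 have to be made, H3-C3 and H6-N6 have to be broken. Two carbon-hydrogen bonds form, a carbon-hydrogen bond breaks, a hydrogen-nitrogen bond breaks, a carbon-nitrogen single bond becomes a double bond and a carbon-carbon double bond becomes a single bond: this pattern the step shares with the other members of its class, steps that start from two molecules, all from a public data set, all recomputed at one level. For the class it counts which bonds change and which of them share an atom, nothing else in the molecules; no member has more than 10 non-hydrogen atoms.

One molecule, `[CH2:9]=[C:5](N)O`, is an enol with an amino group on the enol carbon. C5 carries the amino group and the hydroxyl group and is double-bonded to C9, a terminal methylene carbon with two hydrogens. The other molecule, `C[CH2:3][NH:6]C`, is a secondary amine, ethyl methyl amine. N6 carries a methyl group, H6 and C3. C3 is the methylene carbon of the ethyl group, and it carries a methyl group, H3 and one further hydrogen. H6 and H3 stand on two atoms of the amine that are bonded to each other, N6 and C3, and the atoms that take them up, C9 and C5, are the two ends of the enol's double bond. At the saddle point the reacting atoms form a ring of six atoms: C5, C9, H6, N6, C3 and H3. New in the imine `C/[CH:3]=[N:6]/C` is the double bond between C3 and N6, with one hydrogen and a methyl group on C3 and a methyl group on N6. New in `[CH3:9][CH:5](N)O` is a C5 with four single bonds, the former H3 among them, and a C9 that is now a methyl carbon, with H6 as its third hydrogen.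

Both barriers count from the separated molecules, at B3LYP-D3(BJ)/def2-SVP, with geometries and harmonic frequencies of that level, as ideal gases at 298.15 K and 1 atm each; in this class two molecules meet at the saddle point. To reach a free energy of activation the electronic barrier is corrected for zero-point energy, for thermal enthalpy and, through minus the temperature times its change, for entropy. The electronic barrier of this step, 38.6 kcal/mol, becomes 47.4 kcal/mol in free energy: the correction amounts to +8.8 kcal/mol. At the saddle point the two partners travel and tumble as one body; the free motion that is lost shows in the entropy term, +12.2 kcal/mol by itself. Counted over 51 of the class's steps, the correction has a median of +8.4 kcal/mol; the middle four fifths reach from +7.5 kcal/mol to +9.2 kcal/mol; the step told here lies inside that range. A margin of 0.9 kcal/mol around the electronic barrier plus 8.4 kcal/mol took in at least four in five of these steps: keep it for a further step. Checked on this step itself: 47.0 kcal/mol from the rule, 47.4 kcal/mol from the calculation, a distance of 0.4 kcal/mol, inside the margin. With the geometries unchanged, a better level, ωB97M-V/def2-TZVP, gives this step an electronic barrier of 50.1 kcal/mol.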